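Dimethoxyboryl member: `CC[C:4]#[N+:9][O-:7].COB(OC)[C:5]#[CH:2]>>CC[c:4]1[n:9][o:7][c:5](B(OC)OC)[cH:2]1`

Trifluoromethyl member: `CC[C:4]#[N+:9][O-:7].FC(F)(F)[C:5]#[CH:2]>>CC[c:4]1[n:9][o:7][c:5](C(F)(F)F)[cH:2]1`

The two reactions drawn here belong to one class: read from left to right, each is a 1,3-dipolar cycloaddition of a nitrile oxide to an alkyne.

Same in both: the nitrile oxide, propanenitrile oxide. It has an ethyl group on C4, and C4 is triple-bonded to N9. N9 carries the formal plus charge and is singly bonded to O7, which carries the formal minus charge. Also the same: a terminal alkyne, with C2 bearing one hydrogen and triple-bonded to C5. Two bonds form in each reaction, C4-C2 and O7-C5, so the carbon end of the nitrile oxide joins the hydrogen-bearing alkyne carbon and its oxygen end joins the substituted one. No bond breaks as drawn. C4-N9 and C2-C5, both triple in the reactants, are drawn as ring bonds in the product.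

The one change is the group on C5. In the dimethoxyboryl member it is a boron atom carrying two methoxy groups, attached to C5 through boron. In the trifluoromethyl member it is a carbon carrying three fluorines, attached to C5 through that carbon. Either way, the group stands directly on a reacting atom, the one that takes on the new bond to O7.

Products: C4, N9, O7, C5 and C2 close a five-membered isoxazole ring with no formal charges. Ethyl stays on C4, hydrogen on C2, and the varied group on C5, right beside the ring oxygen.

All barriers here are electronic energies from one level, B3LYP-D3(BJ)/def2-SVP; gaps of 1.0 kcal/mol or less are left uncalled; both members' barriers are counted from the separated molecules; one set of geometries, from the gas phase, serves both media.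

In the gas phase one finds a barrier of 5.9 kcal/mol for the dimethoxyboryl member and of 8.5 kcal/mol for the trifluoromethyl member: the dimethoxyboryl member has the lower barrier, by 2.6 kcal/mol.

The dimethoxyboryl member comes to a barrier of 6.7 kcal/mol in a conductor-like polarizable continuum model of toluene, the trifluoromethyl member to one of 8.9 kcal/mol; the dimethoxyboryl member's is the lower by 2.2 kcal/mol.

From the gas phase to the conductor-like model of toluene the dimethoxyboryl member's barrier moves by +0.8 kcal/mol and the trifluoromethyl member's by +0.4 kcal/mol; the trifluoromethyl member's barrier less the dimethoxyboryl member's makes a gap of +2.6 kcal/mol before the change and of +2.2 kcal/mol after, a move of 0.4 kcal/mol.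

With 244 pairs of 171 reactions of this class counted, 1.1 kcal/mol is the median size of a barrier's move and 0.2 kcal/mol that of a gap's; eight of ten gaps move by 0.5 kcal/mol or less; taken over the 130 pairs whose gap is called in the gas phase: the same order in the conductor-like model of toluene in 116, the other order in none, too close to call in 14; this pair is one of those counted.

When a further pair of the class is taken up, what the gap is in the gas phase serves as the estimate in the conductor-like model of toluene, and eight of ten stay within 0.5 kcal/mol of that; against a gap's 0.2 kcal/mol, a barrier's own median move is 1.1 kcal/mol: twice as much or more; these numbers leave aside how near the continuum model comes to the truth.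

With 0.4 kcal/mol, the move of this pair's gap lies within the allowance of 0.5 kcal/mol; the dimethoxyboryl member has the lower barrier in the gas phase and in the conductor-like model of toluene alike: the order holds.

How often such an estimate holds was counted on some computed cases of the class; for further cases it may hold less often.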